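To the forecaster the drawn structures showed a shift of a saturated alkyl carbon from one terminus of a three-carbon unit to the other. The forecaster reasoned that the migrating carbon would have no lone pair and no pi system of its own to help it. It reasoned that such a shift would have to go through an arrangement in which the migrating carbon would stand roughly equidistant from both termini. The forecaster thought that a secondary alkyl carbon would stabilise neither a negative nor a positive developing charge. It reasoned that the hydroxyl and amino groups would push electron density into the carbon that should accept the migrating group, and it judged this an electronic mismatch. The forecaster thought that the cumulated product would not compensate for what the reactant gives up. The barrier was therefore expected to exceed that of polar or six-electron pericyclic steps. Both partial bonds were expected to be stretched to about the same length, and the transition state was expected to be central.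

The reaction in question is `[H]/N=[C:4](/[C:7](O)=[CH:8]\N)[CH:6](C)C>>C[CH:6](C)[CH:8](N)[C:7](O)=[C:4]=N`. In the reactant `[H]/N=[C:4](/[C:7](O)=[CH:8]\N)[CH:6](C)C`, the isopropyl carbon C6 is bonded to the imine carbon C4, and C4 is bonded to C7, which bears the hydroxyl group. C7 is joined by a double bond to C8, which bears the amino group. In the product `C[CH:6](C)[CH:8](N)[C:7](O)=[C:4]=N`, C6 is bonded to C8. Between the two pictures C6-C8 forms and C6-C4 breaks. C7-C4 rises to a double bond, and C7-C8 drops to a single bond. The reacting atoms C4, C7, C8 and C6 form a ring of four atoms at the transition state.

The geometry comes before any energy. The calculation gives C6-C8 at 2.33 Å and C6-C4 at 2.33 Å at the transition state. For what follows, charges are IAO charges and bond orders are Wiberg bond orders in the IAO basis, at B3LYP-D3(BJ)/def2-SVP on the data set's geometries. The calculation assigns a bond order of 0.34 for C6-C8 at the transition state and a bond order of 0.32 for C6-C4. On the shares of change: C6-C8 stands at 34% of its change in bond order, and C6-C4 stands at 67% of its change in bond order. On their mean: the two forming and breaking bonds have made 51% of their change in bond order on average. For the two bonds of the carbon backbone the calculation gives a bond order of 1.51 for C7-C4 and a bond order of 1.18 for C7-C8. The charges speak to the question of charge development at the migrating carbon and the two termini: the calculation finds C6 with a charge of -0.19 e, C4 with a charge of 0.10 e and C8 with a charge of 0.04 e.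

The height of the saddle point is the remaining question, and a convention is needed for it: energies are given in electronic energy at B3LYP-D3/TZVP in the gas phase, unless something else is named, and a barrier is counted from the reactant as the data set optimised it on its own. The RGD1 data set gives the energies, at B3LYP-D3/TZVP; ours, on the set's geometries, are the bond orders and charges, at B3LYP-D3(BJ)/def2-SVP; the set assigned the saddle point to this reaction with a trained classifier, and it reports no path followed from it at a DFT level. What is shown, then, is a saddle point with the provenance just described. For the forward direction the calculation gives a barrier of 82.8 kcal/mol in electronic energy at B3LYP-D3/TZVP in the gas phase (above the reactant as the data set optimised it on its own). For the balance of the two sides it gives a reaction energy of 24.3 kcal/mol in electronic energy at B3LYP-D3/TZVP in the gas phase (between the molecules of the two sides, each as the data set optimised it on its own). The way back has a reverse barrier of 58.5 kcal/mol in electronic energy at B3LYP-D3/TZVP in the gas phase (above the product as the data set optimised it on its own).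

The verdicts can now be taken item by item. On the forming bond: the blind forecast of 2.25 Å for C6-C8 at the transition state came out 0.08 Å too short, which counts as a hit. On the breaking bond: the forecast of 2.20 Å for C6-C4 came out 0.13 Å too short, which counts as a hit. On the position of the saddle point: the blind forecast that the transition state would be central holds: the transition state is central. On the energy: the blind forecast of 52.0 kcal/mol for the barrier in electronic energy at B3LYP-D3/TZVP in the gas phase (above the reactant as the data set optimised it on its own) came out 30.8 kcal/mol too low.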